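Which bonds change in this step, and how high is its barrier? In `CC/[C:8]([CH3:9])=[CH:7]/[CH:2]=[O:6]>>CC[C:8](=[CH2:9])/[CH:7]=[CH:2]\[OH:6]`, the methyl carbon C9, which carries H9, and an ethyl group sit on C8, and the aldehyde carbon C2, double-bonded to O6, sits on C7. As drawn, from left to right, this step is a [1,5] sigmatropic shift of hydrogen from a methyl group, cis to the carbonyl group, to the oxygen of an enone or enal, giving a dienol. The reactant is an enal whose two double bonds are C8-C7 and C2-O6, joined through the single bond C7-C2. H9-C9 breaks and H9-O6 forms: H9 passes from the methyl carbon to the carbonyl oxygen. C9-C8 rises to a double bond, C7-C2 rises to a double bond, C8-C7 drops to a single bond and C2-O6 drops to a single bond. The product is a dienol: O6 now bears the former H9 as a hydroxyl group on C2, and C9 is a methylene end on C8. Both barriers are electronic energies in the gas phase, counted from the reactant at its lowest located minimum, on geometries from B3LYP-D3(BJ)/def2-SVP. At B3LYP/def2-SVP this step's barrier is 28.1 kcal/mol, at B3LYP-D3(BJ)/def2-SVP 27.8 kcal/mol: a move by -0.3 kcal/mol. In its class 225 steps are computed alike, median move -0.3 kcal/mol; eight of ten of those steps lie between -0.6 kcal/mol and +0.2 kcal/mol: this step lies inside that span. Little comes from the class's median move, -0.3 kcal/mol, so look to the allowance; for a next step computed alike expect the barrier at B3LYP-D3(BJ)/def2-SVP within 0.5 kcal/mol of its barrier at B3LYP/def2-SVP plus the class's median: of the steps counted, eight of ten or more bear that out. Left as they are, this step's two barriers are 0.3 kcal/mol apart; once the median is added the distance is 0.0 kcal/mol (the sum: 27.8 kcal/mol): within the allowance. This step belongs to the 225 steps counted.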